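`O=[C:8]1[CH2:9][C@:7](c2ccccc2)(c2ccccc2Cl)[O:3]1>>O=[C:8]=[O:3].Clc1ccccc1[C:7](c1ccccc1)=[CH2:9]`

`O=[C:8]1[CH2:9][C@@:7](c2ccccc2)(c2ccc(Br)cc2)[O:3]1>>O=[C:8]=[O:3].Brc1ccc([C:7](c2ccccc2)=[CH2:9])cc1`

As drawn, from left to right, either reaction is a loss of carbon dioxide from a beta-lactone ([2+2] cycloreversion to an alkene).

Handedness aside, one change separates the two structures: the 2-chlorophenyl member carries a 2-chlorophenyl group where the 4-bromophenyl member carries a 4-bromophenyl group. The rest of the drawing is shared, except that the reactants are drawn with opposite configurations at C7, which does not affect the barriers.

Note to self on the molecules: each reactant is a four-membered lactone ring with a carbonyl group in it. Walking round the ring, C8 is the carbonyl carbon, with its carbonyl oxygen outside the ring; C9 is a methylene; C7 is a quaternary carbon; O3 is the ring oxygen, bonded to both C7 and C8. C7 bears two aryl rings, a plain phenyl in both members and the varied ring.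

The bond changes are the same for both members. C9-C8 breaks and C7-O3 breaks, and no new bond is drawn between separate atoms. C9-C7 rises to a double bond, and O3-C8 rises to a double bond.

Now the position of the varied group. Its ring is bonded directly to C7, a reacting atom. In the 2-chlorophenyl member the chlorine stands on the ring carbon adjacent to the one bonded to C7; in the 4-bromophenyl member the bromine stands on the ring carbon opposite that one.

The products are carbon dioxide, made of C8, O3 and the carbonyl oxygen, and an alkene in which C9 is a methylene end doubly bonded to C7, with the phenyl ring and the varied ring on C7.

The barriers are given at B3LYP-D3(BJ)/def2-SVP, in the gas phase, all of them; two barriers that lie 1.0 kcal/mol or less apart count as too close to call; either member's barrier starts from the reactant at its lowest located minimum; one set of geometries, from B3LYP-D3(BJ)/def2-SVP, serves both kinds of energy, and the harmonic frequencies come from there too; the free energies are for 298.15 K, each molecule taken as an ideal gas at 1 atm.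

In electronic energy one finds a barrier of 30.9 kcal/mol for the 2-chlorophenyl member and of 27.2 kcal/mol for the 4-bromophenyl member: the 4-bromophenyl member has the lower barrier, by 3.7 kcal/mol.

The 2-chlorophenyl member comes to a barrier of 28.2 kcal/mol in free energy, the 4-bromophenyl member to one of 25.3 kcal/mol; between the two lies a gap of 2.9 kcal/mol, the 4-bromophenyl member being the lower.

Between electronic energy and free energy the two barriers move by -2.7 kcal/mol (the 2-chlorophenyl member) and -1.9 kcal/mol (the 4-bromophenyl member): the gap (the 4-bromophenyl member's barrier less the 2-chlorophenyl member's) goes from -3.7 kcal/mol to -2.9 kcal/mol and so moves by 0.8 kcal/mol.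

Among 196 counted pairs that 106 reactions of the class form, by size, the median move is 3.1 kcal/mol for a barrier and 0.3 kcal/mol for a gap, and eight gaps of ten move by 0.7 kcal/mol or less; where the gap is called in electronic energy, in 151 pairs, the order holds in free energy in 142, turns in none and is too close to call in 9; this pair is one of those counted.

For a further pair of this class, the gap in electronic energy stands for the gap in free energy, give or take 0.7 kcal/mol in eight cases of ten; a single barrier is another matter: its median move, 3.1 kcal/mol, is at least twice the gap's, 0.3 kcal/mol; these numbers are on the change of the kind of energy alone, not on how true the harmonic treatment is.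

This pair's gap moves by 0.8 kcal/mol, beyond the allowance of 0.7 kcal/mol; the pair's order holds: the 4-bromophenyl member has the lower barrier in electronic energy and in free energy.

How often such an estimate holds was counted on some computed cases of the class; for further cases it may hold less often.

B3LYP-D3(BJ)/def2-SVP puts the electronic barriers too low: on the same geometries ωB97M-V/def2-TZVP gives 38.3 kcal/mol for the 2-chlorophenyl member and 34.8 kcal/mol for the 4-bromophenyl member.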